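Two bonds have to be made in `C/[N+:3]([O-:4])=[CH:7]/C#N.CC/[CH:2]=[N:6]/C>>CC[C@H:2]1[C@@H:7](C#N)[N:3](C)[O:4][N:6]1C`: C7-C2 and O4-N6. Nothing has to be broken outright, but C7-N3 drops to a single bond, and C2-N6 drops to a single bond. The atoms C2, C7, N3, O4 and N6 end up in one five-membered ring, with the cyano group on C7 and the ethyl group on C2. The step drawn here, read from left to right, is a 1,3-dipolar cycloaddition of a nitrone to an imine. This way round is one of two ways in which these two partners could add; calculation alone does not settle which way such partners take in an experiment.

What has to be known before anyone quotes a barrier for this step? How high does the exo saddle point stand, which kind of energy is being quoted, and how far does the number move when that kind changes? And where does the path end?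

A height needs stated terms: what follows is electronic energy at ωB97M-V/def2-TZVP on geometries from B3LYP-D3(BJ)/def2-SVP in the gas phase, with each barrier counted from the separated molecules, wherever nothing else is named. The exo saddle point carries a 31.5 kcal/mol barrier at ωB97M-V/def2-TZVP//B3LYP-D3(BJ)/def2-SVP in the gas phase, in electronic energy, above the separated molecules.

A sceptic's first objection to that bare figure concerns vibration. Zero-point energy is the energy of vibration that a molecule keeps even in its lowest state. With that term counted, the climb comes out as a 32.8 kcal/mol barrier at ωB97M-V/def2-TZVP//B3LYP-D3(BJ)/def2-SVP in the gas phase, in electronic energy with zero-point energy, above the separated molecules. For the size of that step alone, at B3LYP-D3(BJ)/def2-SVP in the gas phase, electronic energy with zero-point energy in place of electronic energy raises the barrier, counted from the separated molecules, by 1.3 kcal/mol.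

The next thing to ask about is enthalpy. The calculation answers with a 32.0 kcal/mol barrier at ωB97M-V/def2-TZVP//B3LYP-D3(BJ)/def2-SVP in the gas phase, in enthalpy, above the separated molecules. At B3LYP-D3(BJ)/def2-SVP in the gas phase, enthalpy in place of electronic energy moves the barrier, counted from the separated molecules, by 0.5 kcal/mol: the two values count as about the same.

Two further choices have to be named before any figure can be trusted. Every one of these numbers still belongs to one and the same saddle point. The plain harmonic treatment brings a 46.0 kcal/mol barrier at ωB97M-V/def2-TZVP//B3LYP-D3(BJ)/def2-SVP in the gas phase, in free energy (harmonic, 1 atm), above the separated molecules. What happens when the low modes are handled differently? Their treatment after Grimme brings a 46.4 kcal/mol barrier at ωB97M-V/def2-TZVP//B3LYP-D3(BJ)/def2-SVP in the gas phase, in free energy (low modes after Grimme, 1 atm), above the separated molecules.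

And the standard state? With harmonic modes, the other reference gives a 44.1 kcal/mol barrier at ωB97M-V/def2-TZVP//B3LYP-D3(BJ)/def2-SVP in the gas phase, in free energy (harmonic, 1 M), above the separated molecules. With the Grimme treatment, it gives a 44.5 kcal/mol barrier at ωB97M-V/def2-TZVP//B3LYP-D3(BJ)/def2-SVP in the gas phase, in free energy (low modes after Grimme, 1 M), above the separated molecules.

Where does the step lead? The step has a reaction energy of 18.9 kcal/mol at B3LYP-D3(BJ)/def2-SVP in the gas phase, in electronic energy, between the minima at the two ends of the path. The calculation reports a reaction energy of 10.3 kcal/mol at ωB97M-V/def2-TZVP//B3LYP-D3(BJ)/def2-SVP in the gas phase, in electronic energy, between the minima at the two ends of the path.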